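Start at the reactant end, with every bond still as drawn. The reactant is `C=C1N(C)[C@@:2]2(C)[CH-:8][N@@H+:5]12`. It holds a ring of three atoms, N5, C2 and C8, joined onto a ring of four. N5 carries a hydrogen and a formal positive charge and sits at the junction of the two rings. C8 carries one hydrogen and a formal negative charge. C2 carries a methyl group and is also bonded to the nitrogen that bears a methyl group. That nitrogen leads on to the ring carbon with the methylene group outside the ring, and this carbon closes the ring back to N5.

The product is `C=C1N(C)[C:2](C)=[CH:8][NH:5]1`. Here both formal charges are gone and the small ring is gone with them. Reading one drawing against the other, N5-C2 breaks, and C2-C8 rises to a double bond. N5 stays bonded to C8, so C8 becomes a member of the surviving ring, now of five atoms. The reacting atoms are the three of the small ring itself.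

That leaves a few plain questions. How long is the bond that opens at the start of the stretch, and what does the energy stand at there? Where on the path does the transition state lie? How high is the top, and how far open is the small ring at that point?

Two conventions are needed to read the answers. For the energies, energies are given in electronic energy at B3LYP-D3(BJ)/def2-SVP in the gas phase, unless something else is named, and a barrier is counted from the minimum at the reactant end of the path. For the bonds, by bond order is meant the Wiberg bond order in the IAO basis.

The thing to look at near the start is the junction bond of the small ring, the one between the charged nitrogen and the carbon with the methyl group. The calculation finds that 5% into the stretch of the path in which the bonds change, the electronic energy at B3LYP-D3(BJ)/def2-SVP in the gas phase stands at 4.8 kcal/mol above the minimum at the reactant end of the path; N5-C2 is 1.58 Å long (bond order 0.78).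

Next, keep an eye on that same bond and on the energy, and ask where the top of the path is. According to the calculation, the transition state comes at 42% of the stretch of the path in which the bonds change. At this place on the path, 42% into the stretch of the path in which the bonds change, the electronic energy at B3LYP-D3(BJ)/def2-SVP in the gas phase stands at 8.5 kcal/mol above the minimum at the reactant end of the path; N5-C2 is 1.78 Å long (bond order 0.58). As for how that placing is to be read, judged by how far the bond changes have come, the transition state is early. On the form of the profile, the path has a single stage.

What remains is the height of the top, given once for the geometry's own method and once for a second method on the same geometry. The ring opening comes out of the calculation with an 8.5 kcal/mol barrier in electronic energy above the minimum at the reactant end of the path at B3LYP-D3(BJ)/def2-SVP in the gas phase. The second calculation gives a 10.6 kcal/mol barrier in electronic energy above the minimum at the reactant end of the path at ωB97M-V/def2-TZVP//B3LYP-D3(BJ)/def2-SVP in the gas phase.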